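On seeing `CC(C)(C)O/[CH:8]=[CH:2]/[CH2:7][O:6][CH:3]=[CH2:5]`, the forecaster thought of a shift within an allyl vinyl ether. As drawn, C5 is the outer carbon of the vinyl group on O6, and C8 is the end of the allyl part that carries the tert-butoxy group. In going to `CC(C)(C)O[C@@H:8]([CH2:5][CH:3]=[O:6])[CH:2]=[CH2:7]`, C5-C8 forms and O6-C7 breaks. C3-O6 rises to a double bond and C7-C2 rises to a double bond. C5-C3 drops to a single bond and C2-C8 drops to a single bond. The reacting atoms form a ring of six atoms at the transition state, in a chair shape.

What would the tert-butoxy group do to the climb? The forecaster reasoned that a lone pair of its oxygen conjugates with the alkene next to it and pushes that alkene up in energy. It reasoned that this would help the carbon take up the new bond. The forecaster thought that the same lone pair would steady the positive character building on the allyl part as the carbon-oxygen bond gives way. The barrier was therefore expected to lie somewhat under the forecaster's own estimate for the ether without the substituent.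

How would the saddle point look? The forecaster argued that the carbonyl group in the making should aid the cleavage. It reasoned that the breaking should run a little ahead of the making, and it guessed one length for each of the two bonds accordingly. The forecaster judged that both bonds would stand roughly midway between their states in reactant and product, and it concluded that the transition state would be central.

Now the geometry of the optimised saddle point, starting with the new bond. The path ends with C5-C8 at 1.54 Å at the product end of the path. On the way there the saddle point has C5-C8 at 2.42 Å at the transition state. The forecast of 2.25 Å for C5-C8 is 0.17 Å shorter than the calculated value.

The bond to oxygen comes next. The path starts with O6-C7 at 1.43 Å at the reactant end of the path. The calculation finds O6-C7 at 2.06 Å at the transition state. For this distance, the forecast of 1.95 Å for O6-C7 is 0.11 Å shorter than the calculated value and counts as a hit.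

How far has each bond come by then? A convention is needed for that question: charges are IAO charges and bond orders are Wiberg bond orders in the IAO basis, at B3LYP-D3(BJ)/def2-SVP. The saddle point shows C5-C8 with a bond order of 0.28 at the transition state and O6-C7 with a bond order of 0.32. Counted as progress, C5-C8 has made 29% of its change in bond order, and O6-C7 has made 65% of its change in bond order. Over the pair, on average the two forming and breaking bonds stand at 47% of their change in bond order. As to where the saddle point lies on the path, the blind forecast that the transition state would be central holds: the saddle point is central.

How high is the climb? One convention covers the energies: what follows is electronic energy at ωB97M-V/def2-TZVP on geometries from B3LYP-D3(BJ)/def2-SVP in the gas phase wherever nothing else is named, with each barrier counted from the minimum at the reactant end of the path. The chair path comes out with a 30.7 kcal/mol barrier in electronic energy above the minimum at the reactant end of the path at ωB97M-V/def2-TZVP//B3LYP-D3(BJ)/def2-SVP in the gas phase. Set against that number, the blind forecast of 26.0 kcal/mol for the barrier in electronic energy above the minimum at the reactant end of the path at ωB97M-V/def2-TZVP//B3LYP-D3(BJ)/def2-SVP in the gas phase lies 4.7 kcal/mol under the calculated value.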